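In `COC[C-:6]([N+:10]#[C:3]C)[CH:7]=[C:2](C)[CH3:5]>>COC[C:6](/[N:10]=[CH:3]/C)=[CH:7]/[C:2](C)=[CH2:5]` you have to make H5-C3 and break H5-C5. The step drawn here, read from left to right, is a [1,6] shift of hydrogen from a methyl group, cis to the dipole on the far carbon of the vinyl group, to the nitrile carbon of a C-vinyl nitrile ylide, giving a 2-azatriene. What do you start from? In the ylide, N10 has a positive formal charge, with a triple bond to C3 and a single bond to C6, and C6 bears the negative formal charge. What sits on these atoms? C3 carries a methyl group, and C6 carries a methoxymethyl group beside its bond to C7. C7 bears one hydrogen and is doubly bound to C2. C2 carries two methyl groups, and one of them is C5, with H5 among its hydrogens. What has to happen along the carbon chain? H5 passes from C5 to C3. C5-C2 rises to a double bond, which leaves a methylene end on C2, C2-C7 drops to a single bond, and C7-C6 rises to a double bond. And the product? It carries no formal charge: C3 bears the former H5 beside its methyl group, and a double bond joins C3 to N10.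

Barriers are told in electronic energy, at B3LYP-D3(BJ)/def2-SVP; a solvent model enters by single points alone, on the geometries optimised in the gas phase; each barrier stands above the reactant at its lowest located minimum. This step has a barrier of 12.2 kcal/mol in the gas phase and one of 12.5 kcal/mol in a conductor-like polarizable continuum model of toluene, a shift of +0.3 kcal/mol with the change of medium. Across the 166 steps counted in this class, the barrier shifts by a median of +0.6 kcal/mol, in eight of ten steps by +0.4 kcal/mol to +0.8 kcal/mol; this step, itself counted, lies below that span. As for a further step of this class, the estimate of the barrier in the conductor-like model of toluene is the value in the gas phase plus 0.6 kcal/mol; that estimate has a margin of 0.2 kcal/mol, the span's greatest distance from the median; the margin speaks of the shift alone and leaves open whether the continuum model is right. For the step at hand, 12.2 kcal/mol plus 0.6 kcal/mol gives 12.8 kcal/mol, while the conductor-like model of toluene gives 12.5 kcal/mol, a distance of 0.3 kcal/mol, outside the margin; with nothing added the gap would be the same, 0.3 kcal/mol.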